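In `CCC[N-:5]/[N+:2](C)=[N:9]/C` three nitrogen atoms form an open chain: N5 carries a propyl group and a formal negative charge, N2 carries a methyl group and a formal positive charge, and N9 carries a methyl group. N5 is joined to N2 by a single bond, and N2 is joined to N9 by a double bond. The partner `CC(=O)[C:7]#[CH:8]` is a terminal alkyne: C8 carries one hydrogen, and C7 carries an acetyl group. The ends of the nitrogen chain are N5 and N9, the ends of the triple bond are C7 and C8, and two pairings of these four atoms can be drawn. The product `CCC[N:5]1[N:2](C)[N:9](C)[CH:8]=[C:7]1C(C)=O` settles the pairing: N5 is bonded to C7, and N9 is bonded to C8. So the nitrogen with the propyl group ends up beside the carbon with the acetyl group, and the methyl-bearing nitrogen at the end of the chain ends up beside the carbon with the hydrogen. The product is a ring of five atoms, in the order N5, N2, N9, C8, C7. Every substituent stays on its atom: propyl on N5, methyl on N2, methyl on N9, hydrogen on C8 and acetyl on C7. No atom is lost and no hydrogen moves, so the product holds exactly the atoms of the two partners. The formal charges on N5 and N2 are gone as drawn, and each of the three nitrogen atoms now has three single bonds. C8-C7 is the one double bond in the ring, and the carbon-oxygen double bond of the acetyl group stands outside it, the same on both sides of the arrow. Two bonds form in this step and none breaks. At the saddle point the reacting atoms form a ring of five atoms. What the drawings leave open is the height of the barrier. Each number in a solvent rests on single points at the gas-phase geometries, in electronic energy at B3LYP-D3(BJ)/def2-SVP, and is set against the gas phase; the barrier is counted from the complex of the two partners; up to 0.5 kcal/mol counts as about the same. The calculation gives this step a barrier of 6.4 kcal/mol in the gas phase. In the conductor-like model acetonitrile lowers the barrier by 0.7 kcal/mol and toluene lowers it by 0.4 kcal/mol: the second counts as about the same as in the gas phase. In SMD acetonitrile lowers the barrier by 0.9 kcal/mol and toluene lowers it by 0.8 kcal/mol. For each solvent the two continuum models, the conductor-like one and SMD, give barriers within 0.5 kcal/mol of each other. By charge is meant the IAO charge. The labelled atoms are the three chain nitrogens N5, N2 and N9 and the two alkyne carbons C7 and C8: N9-C8 and N5-C7 form, N9-N2 drops to a single bond and C8-C7 drops to a double bond. The labelled atoms bear 0.16 e less charge, whatever its sign, at the transition state than at the reactant end of the path. Take 100 steps computed alike whose labelled atoms bear over 0.10 e less charge, signs aside, at the transition state: acetonitrile in the conductor-like model lowers the barrier in 31 of them, leaves it about the same in 35 and raises it in 34; this step is among the 31 with the lower barrier; in SMD acetonitrile lowers this step's barrier.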